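Start with what the forecaster could see, and what not. It had the two drawn structures, the list of bonds that change, and the question; it had no number from the calculation. You can read the same things off the drawings. The reactant is `[H]/N=[C:9](\[N:4]=[C:1](/C)N)[N:2](C)C`. The dimethylamino nitrogen N2 sits on C9, and C9 is joined through N4 to C1, which carries a methyl group and an amino group. The product is `C[C:1](N)([N:4]=[C:9]=N)[N:2](C)C`. Here N2 is attached to C1, which now has four single bonds, and C9 stands between two double bonds. What has to happen, then? N2-C1 forms and N2-C9 breaks. The reacting atoms N2, C9, N4 and C1 close a ring of four atoms at the transition state.

How did the forecast run from there? The forecaster reasoned that the lone pair of N2 attacks C1 as the bond to C9 stretches. It reasoned that a four-membered arrangement is costly and that the conjugation of the starting chain would be given up on the way. The forecaster thought the dimethylamino nitrogen a good nucleophile, but it thought C1 only weakly electrophilic. The forecaster concluded that the step should cost energy overall, so it expected a saddle point toward the product side. The new bond should by then be fairly short and the old one clearly stretched. Of the two distances, the forecaster expected the forming one to be slightly the longer.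

Now to the optimised saddle point itself, and you can begin with the geometry. The new bond appears as N2-C1 measuring 1.59 Å at the transition state, against N2-C1 measuring 1.47 Å at the product end of the path. On this distance, the blind forecast of 1.90 Å for N2-C1 at the transition state was 0.31 Å too long. And the bond that is being given up? The calculation has N2-C9 measuring 1.39 Å at the reactant end of the path and N2-C9 measuring 1.89 Å at the transition state. The forecast of 1.80 Å for N2-C9 was 0.09 Å too short, which counts as a hit. Set side by side, N2-C9 at the transition state, 1.89 Å, is longer than N2-C1, 1.59 Å. The forecast that the forming bond would be slightly the longer does not hold.

What moves along the reaction coordinate? The structure has a single imaginary frequency of 416i cm-1, and within that mode N2-C9 makes up 94% of the stretching of the two forming and breaking bonds in the imaginary mode.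

How far have the bonds come? A word on definitions before you look: charges are IAO charges and bond orders are Wiberg bond orders in the IAO basis. In these terms N2-C1 has covered 83% of the way to its product bond order at the transition state, and N2-C9 has covered 65% of the way to its product bond order. Averaged, the two forming and breaking bonds have made 74% of their change in bond order on average. Where the saddle point lies on the path: the blind forecast that the transition state would be late holds: the saddle point is late.

That leaves the energies, and you need a convention for them: the level is B3LYP-D3(BJ)/def2-SVP in the gas phase and the energies are given in electronic energy, unless something else is named; a barrier is counted from the minimum at the reactant end of the path. Between the two minima the calculation finds a 21.0 kcal/mol reaction energy in electronic energy between the minima at the two ends of the path at B3LYP-D3(BJ)/def2-SVP in the gas phase. How high is the climb to the four-membered ring? It comes out as a barrier in electronic energy above the minimum at the reactant end of the path at B3LYP-D3(BJ)/def2-SVP in the gas phase that comes to 46.6 kcal/mol. As for the height, the blind forecast of 38.0 kcal/mol for the barrier in electronic energy above the minimum at the reactant end of the path at B3LYP-D3(BJ)/def2-SVP in the gas phase was 8.6 kcal/mol too low.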